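The reactant `O=[c:6]1[o:8][c:5](-c2ccccc2Cl)[n:4][s:7]1` is a five-membered ring. C6 carries the exocyclic oxygen and is bonded to the ring atoms O8 and S7. C5 is bonded to O8 and N4 and bears the chlorophenyl group, whose chlorine stands on the ring carbon next to the point of attachment. N4 closes the ring through its bond to S7. Two bonds break in this step, C5-O8 and S7-C6, and the ring falls apart into two molecules. C6-O8 rises to a double bond in carbon dioxide, `O=C=O`. The second product, `[S-:7][N+:4]#[C:5]c1ccccc1Cl`, is drawn with a triple bond between C5 and N4, a formal positive charge on N4 and a formal negative charge on S7, and the chlorophenyl group stays on C5. How high is the saddle point between these two sides? How far does that number differ from one level of theory to another?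

The saddle point and the minima on both sides were optimised at B3LYP-D3(BJ)/def2-SVP, and every other level here is a single point on those geometries. The level is B3LYP-D3(BJ)/def2-SVP in the gas phase and the energies are given in electronic energy, unless something else is named; a barrier is counted from the reactant at its lowest located minimum. The step starts from a barrier of 31.0 kcal/mol in electronic energy above the reactant at its lowest located minimum at B3LYP-D3(BJ)/def2-SVP in the gas phase. The first single point returns a barrier of 30.3 kcal/mol in electronic energy above the reactant at its lowest located minimum at B3LYP-D3(BJ)/def2-TZVP//B3LYP-D3(BJ)/def2-SVP in the gas phase. The second brings a barrier of 37.1 kcal/mol in electronic energy above the reactant at its lowest located minimum at PBE0-D3(BJ)/def2-SVP//B3LYP-D3(BJ)/def2-SVP in the gas phase. The third yields a barrier of 37.5 kcal/mol in electronic energy above the reactant at its lowest located minimum at ωB97X-D/def2-SVP//B3LYP-D3(BJ)/def2-SVP in the gas phase. The fourth supplies a barrier of 35.0 kcal/mol in electronic energy above the reactant at its lowest located minimum at ωB97X-D/6-311+G(d,p)//B3LYP-D3(BJ)/def2-SVP in the gas phase. The fifth and final one gives a barrier of 35.3 kcal/mol in electronic energy above the reactant at its lowest located minimum at M06-2X/6-311+G(d,p)//B3LYP-D3(BJ)/def2-SVP in the gas phase.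

Now the reaction energies, from the reactant to carbon dioxide and its partner. The step as a whole carries a 10.4 kcal/mol reaction energy in electronic energy between the separate, relaxed molecules of the two sides at B3LYP-D3(BJ)/def2-SVP in the gas phase. The first single point returns a 7.4 kcal/mol reaction energy in electronic energy between the separate, relaxed molecules of the two sides at B3LYP-D3(BJ)/def2-TZVP//B3LYP-D3(BJ)/def2-SVP in the gas phase. The second brings a 17.4 kcal/mol reaction energy in electronic energy between the separate, relaxed molecules of the two sides at PBE0-D3(BJ)/def2-SVP//B3LYP-D3(BJ)/def2-SVP in the gas phase. The third yields a 14.5 kcal/mol reaction energy in electronic energy between the separate, relaxed molecules of the two sides at ωB97X-D/def2-SVP//B3LYP-D3(BJ)/def2-SVP in the gas phase. The fourth supplies a 10.4 kcal/mol reaction energy in electronic energy between the separate, relaxed molecules of the two sides at ωB97X-D/6-311+G(d,p)//B3LYP-D3(BJ)/def2-SVP in the gas phase. The fifth and final one gives an 11.6 kcal/mol reaction energy in electronic energy between the separate, relaxed molecules of the two sides at M06-2X/6-311+G(d,p)//B3LYP-D3(BJ)/def2-SVP in the gas phase.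

What separates each single-point barrier from the one at the geometry's own level? For the first single point, going from B3LYP-D3(BJ)/def2-SVP to B3LYP-D3(BJ)/def2-TZVP//B3LYP-D3(BJ)/def2-SVP, in electronic energy in the gas phase, moves the barrier, counted from the reactant at its lowest located minimum, by 0.7 kcal/mol, which counts as about the same. For the second, going from B3LYP-D3(BJ)/def2-SVP to PBE0-D3(BJ)/def2-SVP//B3LYP-D3(BJ)/def2-SVP, in electronic energy in the gas phase, raises the barrier, counted from the reactant at its lowest located minimum, by 6.0 kcal/mol. For the third, going from B3LYP-D3(BJ)/def2-SVP to ωB97X-D/def2-SVP//B3LYP-D3(BJ)/def2-SVP, in electronic energy in the gas phase, raises the barrier, counted from the reactant at its lowest located minimum, by 6.4 kcal/mol. For the fourth, going from B3LYP-D3(BJ)/def2-SVP to ωB97X-D/6-311+G(d,p)//B3LYP-D3(BJ)/def2-SVP, in electronic energy in the gas phase, raises the barrier, counted from the reactant at its lowest located minimum, by 4.0 kcal/mol. For the fifth, going from B3LYP-D3(BJ)/def2-SVP to M06-2X/6-311+G(d,p)//B3LYP-D3(BJ)/def2-SVP, in electronic energy in the gas phase, raises the barrier, counted from the reactant at its lowest located minimum, by 4.3 kcal/mol.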